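`C[C:4](C)=[O+:9][O-:8].Brc1ccc(CC[SH:7])cc1`

The bonds at stake are C4-S7, O8-H7 and S7-H7, in the reaction `C[C:4](C)=[O+:9][O-:8].Brc1ccc(CC[SH:7])cc1>>C[C:4](C)([O:9][OH:8])[S:7]CCc1ccc(Br)cc1`. As drawn, from left to right, this step is an addition of the S-H bond of a single thiol molecule across a carbonyl oxide, computed in the gas phase. On the left stand two molecules. One of them, `C[C:4](C)=[O+:9][O-:8]`, is acetone oxide: C4 carries two methyl groups and a double bond to O9, and O9 is bonded to O8, with a formal plus charge on O9 and a formal minus charge on O8. The other, `Brc1ccc(CC[SH:7])cc1`, is a thiol: S7 carries H7 and a chain of two methylene groups, and that chain ends on a benzene ring with a bromine atom para to it. On the right stands one molecule, `C[C:4](C)([O:9][OH:8])[S:7]CCc1ccc(Br)cc1`, a hydroperoxide. C4-S7 is a new bond, joining the carbon of the carbonyl oxide to the sulfur of the thiol. O8-H7 is a new bond too, and it puts a hydrogen on the terminal oxygen. S7-H7 is lost: H7 passes from S7 to O8. C4-O9 drops to a single bond, and the two formal charges are gone from the drawing. In the product C4 has four single bonds, to the two methyl carbons, to O9 and to S7. O9 links C4 to O8, which makes the hydroperoxide group on C4. S7 has two carbon neighbours, C4 and the methylene end of the side chain. One set of geometries, optimised at B3LYP-D3(BJ)/def2-SVP, serves both levels; a reaction energy is the difference between the separate, relaxed molecules of the two sides; the energies are electronic, in the gas phase. This step's reaction energy is -40.4 kcal/mol at B3LYP-D3(BJ)/def2-SVP and -35.6 kcal/mol at B3LYP-D3(BJ)/def2-TZVP: a shift of +4.8 kcal/mol. For this class (92 counted steps), the same change of level shifts the reaction energy by +6.0 kcal/mol in the median, by +5.2 kcal/mol to +7.4 kcal/mol in eight of ten; this step is among those counted and lies under that span. For a further step of this class, the class's rule gives that step's reaction energy at B3LYP-D3(BJ)/def2-TZVP as the one at B3LYP-D3(BJ)/def2-SVP plus 6.0 kcal/mol; 1.4 kcal/mol is the margin, as far as that span reaches from the median; that margin is on the change of level alone. Applied to this step, the rule turns -40.4 kcal/mol into -34.4 kcal/mol (plus 6.0 kcal/mol); the value computed at B3LYP-D3(BJ)/def2-TZVP is -35.6 kcal/mol; the difference, 1.2 kcal/mol, is inside the margin; without the median shift the two values lie 4.8 kcal/mol apart; a step beyond the span's end nearer the median can still lie inside the margin, which is the span's longer side.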